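`C[C:8](=[O:4])[CH:3]=[C:6]=[O:1].CS[C:2]#[C:7]C`

Let us start at the board with the bonds. O4-C7 forms and C6-C2 forms, and these are the two new bonds that join `CC(=O)C=C=O` to `CC#CSC`. Here is the whole step with its labels: `C[C:8](=[O:4])[CH:3]=[C:6]=[O:1].CS[C:2]#[C:7]C>>CS[c:2]1[c:6](=[O:1])[cH:3][c:8](C)[o:4][c:7]1C`.

We read the rest off the drawing. In `C[C:8](=[O:4])[CH:3]=[C:6]=[O:1]`, O4 is the oxygen of the acetyl group on C8, C3 carries the one hydrogen, and C6 is the carbon that bears O1 at the chain's end. In `CS[C:2]#[C:7]C`, C2 carries the methylthio group and C7 carries a methyl group. Around the new ring we go O4, C8, C3, C6, C2, C7 and back to O4, so the product `CS[c:2]1[c:7](C)[o:4][c:8](C)[cH:3][c:6]1=[O:1]` holds a six-membered ring with one oxygen in it. O4-C8 drops to a single bond, C8-C3 rises to a double bond, C3-C6 drops to a single bond, and C2-C7 drops from a triple to a double bond. O1 stays outside the ring, on C6.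

The saddle point and the minima on both sides are optimised at B3LYP-D3(BJ)/def2-SVP in the gas phase; the other levels we have are single points on those structures. What do we want to know? How high is the barrier at the level of the geometries? What does each of the other levels make of that same saddle point? And by how much, and which way, does each differ from the starting level?

Before any energy goes on the board, our convention: barriers are counted from the separated molecules; unless something else is named they are given in electronic energy, in the gas phase, at B3LYP-D3(BJ)/def2-SVP.

Now the barriers, all of them in one line: with the saddle point and the minima on both sides kept as optimised at B3LYP-D3(BJ)/def2-SVP, the barrier in electronic energy above the separated molecules in the gas phase comes to 13.1 kcal/mol at B3LYP-D3(BJ)/def2-SVP, 19.7 kcal/mol at B3LYP/6-31G(d), 22.8 kcal/mol at M06-2X/def2-TZVP, 12.9 kcal/mol at PBE0-D3(BJ)/def2-SVP, 16.2 kcal/mol at PBE0-D3(BJ)/def2-TZVP and 21.6 kcal/mol at ωB97X-D/6-311+G(d,p).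

The reaction energy deserves its own corner. At the level of the geometries we write down a reaction energy in electronic energy between the separate, relaxed molecules of the two sides at B3LYP-D3(BJ)/def2-SVP in the gas phase that comes to -63.6 kcal/mol. For the second entry we note a reaction energy in electronic energy between the separate, relaxed molecules of the two sides at B3LYP/6-31G(d)//B3LYP-D3(BJ)/def2-SVP in the gas phase that comes to -56.1 kcal/mol. Next on the board stands a reaction energy in electronic energy between the separate, relaxed molecules of the two sides at M06-2X/def2-TZVP//B3LYP-D3(BJ)/def2-SVP in the gas phase that comes to -56.3 kcal/mol.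

Then the shifts, in the same order of levels. In electronic energy in the gas phase, the change from B3LYP-D3(BJ)/def2-SVP to B3LYP/6-31G(d)//B3LYP-D3(BJ)/def2-SVP raises the barrier, counted from the separated molecules, by 6.6 kcal/mol. In electronic energy in the gas phase, the change from B3LYP-D3(BJ)/def2-SVP to M06-2X/def2-TZVP//B3LYP-D3(BJ)/def2-SVP raises the barrier, counted from the separated molecules, by 9.8 kcal/mol. In electronic energy in the gas phase, the change from B3LYP-D3(BJ)/def2-SVP to PBE0-D3(BJ)/def2-SVP//B3LYP-D3(BJ)/def2-SVP moves the barrier, counted from the separated molecules, by 0.2 kcal/mol, which counts as about the same. In electronic energy in the gas phase, the change from B3LYP-D3(BJ)/def2-SVP to PBE0-D3(BJ)/def2-TZVP//B3LYP-D3(BJ)/def2-SVP raises the barrier, counted from the separated molecules, by 3.2 kcal/mol. In electronic energy in the gas phase, the change from B3LYP-D3(BJ)/def2-SVP to ωB97X-D/6-311+G(d,p)//B3LYP-D3(BJ)/def2-SVP raises the barrier, counted from the separated molecules, by 8.5 kcal/mol.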